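A: What the forecaster could see was the drawn structures, the bonds that change, the level and the medium; what it could not see was any number of the calculation.

B: Then start with the structures.

A: The step as drawn is `[H]/N=[C:7]([C:1](=O)O)/[C:8](O)=[CH:3]\O>>N=[C:7]=[C:8](O)[CH:3](O)[C:1](=O)O`.

B: What sits where in the reactant?

A: C7 is double-bonded to the nitrogen and carries C1, the carbon of a carboxyl group. C7 is also joined to C8. C8 bears a hydroxyl group and is double-bonded to C3, which bears a second hydroxyl group.

B: And what has to change?

A: C1-C7 breaks and C1-C3 forms, so the carboxyl group passes from C7 to C3. C8-C7 rises to a double bond and C8-C3 drops to a single bond. The nitrogen keeps its hydrogen, and both hydroxyl groups stay on their carbons.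

B: How did the forecaster read that?

A: The forecaster pictured a concerted shift of the carboxyl carbon across the three-atom backbone. It reasoned that a thermal shift of carbon of this kind would suffer from poor orbital overlap. It thought the carboxyl carbon would do little to stabilize the partly broken and partly formed bonds. The forecaster thought the hydroxyl groups on C8 and C3 would help C3 receive the incoming carbon. It judged that the product would be high in energy and would offer little pull on the barrier.

B: Did that lead to a figure?

A: The forecaster inferred a figure for the barrier from these points.

B: And the shape of the transition state?

A: The forecaster reasoned that the bond broken and the bond formed would be of one kind. It expected the two partial bonds to be close to symmetric. It expected C1 to stand roughly equidistant from C7 and C3, with both distances stretched beyond a normal single bond. It expected C1-C7 to be the shorter of the two, since the product should lie uphill, which it mistakenly took to mean that the geometry should lean toward the reactant side; by Hammond's postulate, the transition state of an uphill step leans toward the product. The forecaster concluded that the transition state would be central.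

B: Take the energy now. How high is the climb?

A: One convention first: barriers are counted from the minimum at the reactant end of the path; unless something else is named they are given in electronic energy, in the gas phase, at ωB97M-V/def2-TZVP//B3LYP-D3(BJ)/def2-SVP. The calculation gives this step a barrier in electronic energy above the minimum at the reactant end of the path at ωB97M-V/def2-TZVP//B3LYP-D3(BJ)/def2-SVP in the gas phase that comes to 84.4 kcal/mol. The blind forecast of 50.0 kcal/mol for the barrier in electronic energy above the minimum at the reactant end of the path at ωB97M-V/def2-TZVP//B3LYP-D3(BJ)/def2-SVP in the gas phase lies 34.4 kcal/mol under the calculated value.

B: What separates the two ends of the path?

A: The computed profile has a reaction energy of 4.8 kcal/mol in electronic energy between the minima at the two ends of the path at ωB97M-V/def2-TZVP//B3LYP-D3(BJ)/def2-SVP in the gas phase.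

B: On to the geometry. What happens to the breaking bond?

A: The reactant has C1-C7 measuring 1.55 Å at the reactant end of the path, and the saddle point has C1-C7 measuring 2.10 Å at the transition state. For this distance, the forecast of 2.05 Å for C1-C7 is 0.05 Å shorter than the calculated value and counts as a hit.

B: And the forming bond?

A: The product has C1-C3 measuring 1.53 Å at the product end of the path, and the saddle point has C1-C3 measuring 2.08 Å at the transition state. The forecast of 2.15 Å for C1-C3 is 0.07 Å longer than the calculated value and counts as a hit. Side by side, C1-C3 at the transition state, 2.08 Å, and C1-C7, 2.10 Å, are about the same.

B: How far have the bonds come in electronic terms?

A: A definition is needed here: by bond order is meant the Wiberg bond order in the IAO basis, by charge the IAO charge, at B3LYP-D3(BJ)/def2-SVP. The optimised saddle point has a C1-C3 bond order of 0.35 at the transition state and a C1-C7 bond order of 0.32. Inside the backbone it has a C8-C7 bond order of 1.15 and a C8-C3 bond order of 1.18.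

B: Put those on a scale of progress.

A: C1-C3 has covered 38% of the way to its product bond order, and C1-C7 has covered 67% of the way to its product bond order. At the transition state, C1-C7 is further along than C1-C3. The step carries a synchronicity of 0.72 at the transition state, and the path has a single stage. The two forming and breaking bonds have made 52% of their change in bond order on average at the transition state.

B: Where on the path does the saddle point sit, then?

A: The blind forecast that the transition state would be central holds: this is a central transition state.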